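`CC(C)C[C:5]1=[CH:2][CH2:7][S:8](=O)(=O)[CH2:9]1`

Which bonds have to be made and broken among C7, S8, C9, C2 and C5 in `CC(C)C[C:5]1=[CH:2][CH2:7][S:8](=O)(=O)[CH2:9]1>>CC(C)C[C:5]([CH:2]=[CH2:7])=[CH2:9].O=[S:8]=O`?

The step drawn here, read from left to right, is a cheletropic loss of sulfur dioxide from a 3-sulfolene to a diene.

What does the reactant look like? It is a five-membered ring of four carbons and one sulfur: C5, C2, C7, S8 and C9 stand in that order around the ring, with C9 bonded back to C5. The ring double bond lies between C5 and C2. S8 carries two oxygens, each doubly bonded, and is bound to the two ring methylene carbons, C7 and C9.

What sits at the reacting atoms? C5 bears the isobutyl group, a methylene carbon joined to a carbon with two methyl groups, and has no hydrogen. C2 bears one hydrogen, and C7 and C9 bear two hydrogens each. The bonds within the isobutyl group are the same on both sides of the reaction as drawn.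

Which bonds are lost? C7-S8 breaks and C9-S8 breaks, and S8 departs with its two oxygens as sulfur dioxide.

Which bonds change their order? C7-C2 rises to a double bond, C5-C9 rises to a double bond, and C2-C5 drops to a single bond. No bond forms between atoms that are unconnected in the reactant.

What is new in the products? The diene is an open chain with methylene ends at C7 and C9 and the isobutyl group on C5, and the sulfur of the other product has no bond to carbon.

The geometries come from B3LYP-D3(BJ)/def2-SVP; the barriers, electronic energies in the gas phase, count from the reactant at its lowest located minimum.

This step's barrier is 32.4 kcal/mol at M06-2X/def2-TZVP and 34.7 kcal/mol at ωB97M-V/def2-TZVP: it moves by +2.3 kcal/mol.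

That move has a median of +2.1 kcal/mol in its class (477 steps computed alike) and runs from +1.7 kcal/mol to +2.7 kcal/mol in eight of ten: this step lies inside that span.

What to allow for on a next step of this class computed alike: 0.6 kcal/mol around the barrier at M06-2X/def2-TZVP with the class's median added, as in eight of ten or more of these steps.

For this step too the sum came within the allowance: 34.5 kcal/mol, 0.2 kcal/mol from its barrier at ωB97M-V/def2-TZVP.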